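In `CCC[C:3](COC)=[O+:9][BH3-:4]>>CCC[C@H:3](COC)[O:9][BH2:4]`, the bond you have to make is H4-C3 and the bond you have to break is B4-H4. The step drawn here, read from left to right, is a hydride shift from boron to carbon in the Lewis adduct of a borane and a carbonyl compound.

What do you have on the left? A single molecule, `CCC[C:3](COC)=[O+:9][BH3-:4]`, so take it atom by atom. C3 is the carbonyl carbon of a ketone. It carries two carbon groups: a propyl chain and a methoxymethyl group, whose ether oxygen bears no label. C3 has no hydrogen of its own at this point. O9 is the carbonyl oxygen, joined to C3 by a double bond and to B4 by a single bond. As drawn, O9 has a formal positive charge and B4 a formal negative charge. B4 carries three hydrogens: H4 and two others.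

Where does H4 have to end up? It starts on B4 and finishes on C3. Both of these atoms are attached to O9, so H4 passes between two neighbours of the same oxygen. What becomes of the carbonyl group? C3-O9 drops to a single bond. B4-O9 is drawn as a single bond on both sides of the arrow. Do the carbon groups take part? No bond within the propyl chain or the methoxymethyl group changes.

And on the right? The product `CCC[C@H:3](COC)[O:9][BH2:4]` is neutral as drawn. New in it is the H4-C3 bond, which makes C3 a stereocentre carrying four different groups, while B4 now bears O9 and two hydrogens.

Counted from the reactant at its lowest located minimum: electronic energies, gas phase, geometries from B3LYP-D3(BJ)/def2-SVP throughout. -2.3 kcal/mol: by so much this step's barrier moves from B3LYP-D3(BJ)/def2-SVP, 17.3 kcal/mol, to ωB97M-V/def2-TZVP, 15.0 kcal/mol. For that change the class's median is -1.6 kcal/mol over 30 steps computed alike; eight of ten lie between -2.8 kcal/mol and -0.9 kcal/mol; this step lies inside that span. Add the class's median to a barrier at B3LYP-D3(BJ)/def2-SVP: in eight of ten or more of these steps the sum lay within 1.2 kcal/mol of the barrier at ωB97M-V/def2-TZVP; on a next step of the class allow for as much. For this step the sum is 15.7 kcal/mol and the barrier at ωB97M-V/def2-TZVP 15.0 kcal/mol: 0.7 kcal/mol apart, within the allowance.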